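What happens, bond by bond, when this nitrile sulfide meets this ketone?

Look at the drawing, `CC(=O)[C:2]#[N+:1][S-:6].C[C:5](c1c(F)c(F)c(F)c(F)c1F)=[O:7]>>CC(=O)[C:2]1=[N:1][S:6][O:7][C@@:5]1(C)c1c(F)c(F)c(F)c(F)c1F`, and begin with the groups at the reacting atoms. In the left-hand molecule, C2 carries an acetyl group and is triply bonded to N1, and N1 in turn is bonded to S6; N1 bears a formal positive charge and S6 a formal negative charge. In the second molecule, C5 is a ketone carbon: it carries a methyl group and a pentafluorophenyl ring, is doubly bonded to O7, and has no hydrogen on it.

As drawn, from left to right, this step is a 1,3-dipolar cycloaddition of a nitrile sulfide to a carbonyl group. This way round is one of two ways in which these two partners could add; calculation alone does not settle which way such partners take in an experiment.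

Now the changes themselves. Two bonds form: C2-C5 joins the carbon of the nitrile sulfide to the carbonyl carbon, and S6-O7 joins the sulfur to the carbonyl oxygen. C2-N1 drops to a double bond, and C5-O7 drops to a single bond. The formal charges on N1 and S6 are gone in the product. The product holds a five-membered ring of C2, N1, S6, O7 and C5. C5 now bears four different substituents, namely O7, C2, the methyl group and the pentafluorophenyl ring, and the product is drawn with one configuration there.

Nothing was optimised in a solvent model: the gas-phase geometries are kept, and the energy in such a model is computed on them as they are; as its zero a barrier has the separated molecules; all barriers rest on electronic energies from B3LYP-D3(BJ)/def2-SVP. In the gas phase this step's barrier is 11.8 kcal/mol; in a conductor-like polarizable continuum model of acetonitrile it is 14.9 kcal/mol, and the shift is +3.1 kcal/mol. Looking at all 52 counted steps of this class, the barrier shifts by a median of +3.8 kcal/mol, in eight of ten steps by +2.1 kcal/mol to +5.3 kcal/mol; this step is not one of the counted; it lies within that span. For a further step that belongs to this class, to get the barrier in the conductor-like model of acetonitrile, add 3.8 kcal/mol to the one in the gas phase, plus or minus 1.7 kcal/mol, the span's greatest distance from the median; the margin takes up the spread of the shift: how near a continuum model comes to a real solvent is another matter. On the present step 11.8 kcal/mol plus 3.8 kcal/mol comes out at 15.6 kcal/mol; the calculation in the conductor-like model of acetonitrile gives 14.9 kcal/mol, so that 0.7 kcal/mol lies between the two, inside the margin; without the 3.8 kcal/mol of the rule the gap is 3.1 kcal/mol.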